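The reaction as drawn is `Br[C:6]([CH:8]=[CH2:9])=[CH2:2].c1coc(C[CH:5]=[O:3])c1>>Br[C:6]1=[CH:8][CH2:9][C@@H:5](Cc2ccco2)[O:3][CH2:2]1`, and its counterpart starts from `[CH2:9]=[CH:8][C:6](=[CH2:2])C` in place of `[CH2:9]=[CH:8][C:6](=[CH2:2])Br`. The aldehyde `[O:3]=[CH:5]Cc1ccco1` is common to both, and the furylmethyl chain on C5 is the same throughout. The diene carbons run C2, C6, C8, C9, and the aldehyde supplies C5 and O3. Two bonds form, C9-C5 and C2-O3, and a new ring closes through them. The one group that differs stands on C6: a bromine atom in the bromo member, a methyl group in the methyl member. C6 itself forms neither new bond, but it is joined directly to C2, the atom that takes up O3. C9 lies two bonds from C6, through C8.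

The forecaster reasoned that a plain aldehyde would make this a reaction of normal electron demand, governed by the height of the diene's occupied orbital. From the structures one would expect the methyl group to act as a mild donor that raises this orbital. A bromine atom on C6 was expected to pull electron density away inductively and lower it. The forecaster concluded that the methyl member would have the lower barrier. The forecaster argued that the oxygen's bond to the carbon next to the group would mute this advantage, so the gap should stay limited.

Here the level is ωB97M-V/def2-TZVP//B3LYP-D3(BJ)/def2-SVP in the gas phase, energies are told in electronic energy and a barrier is measured from the separated molecules, save where something else is named. The blind forecast that the methyl member would have the lower barrier does not hold: the barrier in electronic energy above the separated molecules at ωB97M-V/def2-TZVP//B3LYP-D3(BJ)/def2-SVP in the gas phase for the methyl member, 24.8 kcal/mol, is higher than that for the bromo member, 23.6 kcal/mol. On the size of the gap, the blind forecast of 1.5 kcal/mol for the gap by which the methyl member would lie below the other, both barriers taken in electronic energy above the separated molecules at ωB97M-V/def2-TZVP//B3LYP-D3(BJ)/def2-SVP in the gas phase, came out 2.7 kcal/mol too large. Between the two members, the barrier in electronic energy above the separated molecules at ωB97M-V/def2-TZVP//B3LYP-D3(BJ)/def2-SVP in the gas phase of the methyl member lies 1.2 kcal/mol above that of the bromo member.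

What do the two transition states look like? The questions come in an order set by where the group sits. Bond orders are Wiberg bond orders in the IAO basis and charges are IAO charges, at B3LYP-D3(BJ)/def2-SVP. The group on C6 stands next to C2, and the bond to ask about next is C2-O3. Across the two saddle points, C2-O3 at the transition state of the methyl member, 2.06 Å, is longer than that bond at the transition state of the bromo member, 2.01 Å. The other new bond is C9-C5, at the diene end two bonds from C6. The optimised structures have C9-C5 at 2.04 Å and C2-O3 at 2.01 Å at the transition state of the bromo member, alongside C9-C5 at 2.03 Å and C2-O3 at 2.06 Å at the transition state of the methyl member. The two members are about the same in the C9-C5 distance, the charge on C9, the charge on C2, the charge on C5 and the charge on O3, all at the transition state. As for the position along the path, the transition state is central in both members.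

The step ends at a six-membered ring, `BrC1=CC[C@@H](Cc2ccco2)OC1` for the bromo member and `CC1=CC[C@@H](Cc2ccco2)OC1` for the methyl member. For these two end points, the reaction energy in electronic energy between the separate, relaxed molecules of the two sides at ωB97M-V/def2-TZVP//B3LYP-D3(BJ)/def2-SVP in the gas phase for the bromo member, -30.7 kcal/mol, and that for the methyl member, -30.0 kcal/mol, are about the same. Returning to the barriers, the barrier in electronic energy above the separated molecules at B3LYP-D3(BJ)/def2-SVP in the gas phase for the bromo member, 18.5 kcal/mol, and that for the methyl member, 19.3 kcal/mol, are about the same.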